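`C[S@+:6]([CH2-:1])[C:5](C)(C)[CH3:2]`

S6 bears a formal positive charge and three carbon groups: a methyl group, the methylene carbon C1 with its formal negative charge, and C5, the central carbon of a tert-butyl group. C5 carries two methyl groups beside a third methyl carbon, C2, and C2 holds H2 among its hydrogens. The reaction as drawn is `C[S@+:6]([CH2-:1])[C:5](C)(C)[CH3:2]>>C[S:6][CH3:1].C[C:5](C)=[CH2:2]`. The step drawn here, read from left to right, is an alpha',beta elimination of a free sulfonium ylide over five centres, the ylide carbon taking the beta hydrogen, giving an alkene and a sulfide. The reactant is a single molecule, with its two formal charges on the neighbouring atoms S6 and C1. The H2-C2 bond breaks and the H2-C1 bond forms. The C5-S6 bond breaks as well, and C2-C5 rises to a double bond. In the products C1 bears three hydrogens, S6 is a neutral sulfide sulfur, and C2 is a methylene end on C5. Barriers from the reactant at its lowest located minimum, in electronic energy, in the gas phase, on geometries optimised at B3LYP-D3(BJ)/def2-SVP. At B3LYP-D3(BJ)/def2-SVP this step's barrier is 10.5 kcal/mol, at ωB97M-V/def2-TZVP 20.1 kcal/mol: a move by +9.6 kcal/mol. In its class 62 steps are computed alike, median move +9.0 kcal/mol; eight of ten moves range from +7.3 kcal/mol to +10.2 kcal/mol: this step lies inside that span. For a next step computed alike expect the barrier at ωB97M-V/def2-TZVP within 1.7 kcal/mol of its barrier at B3LYP-D3(BJ)/def2-SVP plus the class's median: for eight of ten or more of the counted steps the allowance was enough. By themselves this step's two barriers differ by 9.6 kcal/mol; adding the median gives 19.5 kcal/mol and leaves 0.6 kcal/mol: within the allowance. This step is one of the 62 steps counted.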